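In `C[c:2]1[cH:8]o[c:6](N)[c:7]1N` five atoms make up the ring: one oxygen and four carbons. C2 bears a methyl group, C8 bears a hydrogen and is bonded to the ring oxygen, C6 bears an amino group and is also bonded to that oxygen, and C7, between C6 and C2, bears the second amino group.

What has to happen to reach `C[C:2]1=[C:7](N)[C@:6]2(N)O[C@@H:8]21`? C6 and C8 both flank the oxygen and are joined to each other nowhere in the starting ring. C6-C8 forms, so the oxygen ends up in a three-membered ring with these two carbons, fused to a four-membered carbon ring. Within that carbon ring, C6-C7 drops to a single bond, C7-C2 rises to a double bond, and C2-C8 drops to a single bond. At the saddle point the reacting atoms C6 and C8 form a ring of three atoms with the bridging oxygen.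

How high is the climb to that saddle point, and where does the far side lie? One convention comes before any energy: unless something else is named, an energy here is an electronic energy at B3LYP-D3(BJ)/def2-SVP in the gas phase, and a barrier is counted from the minimum at the reactant end of the path. At the geometry's own level the calculation finds an 87.9 kcal/mol barrier in electronic energy above the minimum at the reactant end of the path at B3LYP-D3(BJ)/def2-SVP in the gas phase. Across the whole step it gives a 61.8 kcal/mol reaction energy in electronic energy between the minima at the two ends of the path at B3LYP-D3(BJ)/def2-SVP in the gas phase.

What does the closest relative among the other levels say about the same structures? The result there is an 87.4 kcal/mol barrier in electronic energy above the minimum at the reactant end of the path at B3LYP/def2-SVP//B3LYP-D3(BJ)/def2-SVP in the gas phase. As for the shift, set against B3LYP-D3(BJ)/def2-SVP, B3LYP/def2-SVP//B3LYP-D3(BJ)/def2-SVP moves the barrier, counted from the minimum at the reactant end of the path, by 0.4 kcal/mol, which counts as about the same, both in electronic energy in the gas phase. The two end points are separated by a 61.0 kcal/mol reaction energy in electronic energy between the minima at the two ends of the path at B3LYP/def2-SVP//B3LYP-D3(BJ)/def2-SVP in the gas phase.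

What comes out at the next level in line? The single points yield an 87.9 kcal/mol barrier in electronic energy above the minimum at the reactant end of the path at M06-2X/def2-TZVP//B3LYP-D3(BJ)/def2-SVP in the gas phase. Set against B3LYP-D3(BJ)/def2-SVP, M06-2X/def2-TZVP//B3LYP-D3(BJ)/def2-SVP moves the barrier, counted from the minimum at the reactant end of the path, by 0.1 kcal/mol, which counts as about the same, both in electronic energy in the gas phase. For the step as a whole this calculation has a 58.7 kcal/mol reaction energy in electronic energy between the minima at the two ends of the path at M06-2X/def2-TZVP//B3LYP-D3(BJ)/def2-SVP in the gas phase.

And at the remaining level? The end points now differ by a 57.4 kcal/mol reaction energy in electronic energy between the minima at the two ends of the path at ωB97M-V/def2-TZVP//B3LYP-D3(BJ)/def2-SVP in the gas phase. The saddle point stands at an 86.4 kcal/mol barrier in electronic energy above the minimum at the reactant end of the path at ωB97M-V/def2-TZVP//B3LYP-D3(BJ)/def2-SVP in the gas phase. Set against B3LYP-D3(BJ)/def2-SVP, ωB97M-V/def2-TZVP//B3LYP-D3(BJ)/def2-SVP lowers the barrier, counted from the minimum at the reactant end of the path, by 1.4 kcal/mol, both in electronic energy in the gas phase.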